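Let us start with the drawing: `Br/[CH:2]=[CH:5]/[CH:3]=[CH2:1].COc1ccccc1[CH:4]=[O:6]>>COc1ccccc1[C@@H:4]1[C@H:2](Br)[CH:5]=[CH:3][CH2:1][O:6]1`. Bromine sits on C2, one end of the diene `[CH2:1]=[CH:3]/[CH:5]=[CH:2]/Br`, and the other end, C1, is a bare methylene. C4 is the aldehyde carbon and carries the 2-methoxyphenyl group, with O6 as its carbonyl oxygen. Our second member keeps the diene and swaps the aldehyde for `CC(=O)OC[CH:4]=[O:6]`, which puts an acetoxymethyl group on C4. The one change we make sits directly on an atom that gains a bond. Two bonds form, C2-C4 and C1-O6. In the drawing, C5-C3 rises to a double bond, while C2-C5, C3-C1 and C4-O6 each drop to a single bond.

From the structures alone, the forecaster reasoned that the ester oxygen of the acetoxymethyl group would pull electron density through the single bonds and make C4 more electrophilic. It expected the 2-methoxyphenyl member to give up part of its ring conjugation once C4 pyramidalized. It thought that the ortho methoxy group would push electron density towards the carbonyl as well. The forecaster concluded that the acetoxymethyl aldehyde would have the lower barrier, and that a clear gap would separate the two members.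

Unless something else is named, an energy here is an electronic energy at ωB97M-V/def2-TZVP on geometries from B3LYP-D3(BJ)/def2-SVP in the gas phase and a barrier is counted from the separated molecules. The blind forecast that the acetoxymethyl member would have the lower barrier holds: the barrier in electronic energy above the separated molecules at ωB97M-V/def2-TZVP//B3LYP-D3(BJ)/def2-SVP in the gas phase for the 2-methoxyphenyl member, 25.7 kcal/mol, is higher than that for the acetoxymethyl member, 23.5 kcal/mol. As for the margin, the blind forecast of 2.5 kcal/mol for the gap by which the acetoxymethyl member would lie below the other, both barriers taken in electronic energy above the separated molecules at ωB97M-V/def2-TZVP//B3LYP-D3(BJ)/def2-SVP in the gas phase, came out 0.3 kcal/mol too large, which counts as a hit. In the calculation, the barrier in electronic energy above the separated molecules at ωB97M-V/def2-TZVP//B3LYP-D3(BJ)/def2-SVP in the gas phase of the acetoxymethyl member lies 2.2 kcal/mol below that of the 2-methoxyphenyl member.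

Now we look at the two transition states. By bond order is meant the Wiberg bond order in the IAO basis, by charge the IAO charge, at B3LYP-D3(BJ)/def2-SVP. The transition state is central in both members. We ask about C2-C4 at the changed carbon, then C1-O6. The two members are about the same in the mean share of their change in bond order that the two forming bonds have made, the charge on C2, the charge on C1, the charge on C4 and the synchronicity, all at the transition state. That leaves O6 on the board, the oxygen of the carbonyl: the charge on O6 at the transition state of the acetoxymethyl member, -0.44 e, is more negative than that at the transition state of the 2-methoxyphenyl member, -0.41 e.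

Where does the step end? The reaction energy in electronic energy between the separate, relaxed molecules of the two sides at ωB97M-V/def2-TZVP//B3LYP-D3(BJ)/def2-SVP in the gas phase for the 2-methoxyphenyl member, -26.6 kcal/mol, is higher than that for the acetoxymethyl member, -29.8 kcal/mol. One more pair of barriers goes on the board: the barrier in electronic energy above the separated molecules at B3LYP-D3(BJ)/def2-SVP in the gas phase for the acetoxymethyl member, 17.0 kcal/mol, is lower than that for the 2-methoxyphenyl member, 20.2 kcal/mol.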